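The bonds that have to change stand in `C[C:3]1=[C:6](C(F)F)[CH2:7][CH:9]=[CH:8][CH2:11]1>>C[c:3]1[c:6](C(F)F)[cH:7][cH:9][cH:8][cH:11]1.[H][H]`: H7-H11 forms, H7-C7 breaks and C11-H11 breaks. As drawn, from left to right, this step is a loss of dihydrogen from a cyclohexa-1,4-diene to an arene.

The reactant is a six-membered carbon ring with a methyl group and a difluoromethyl group on neighbouring ring carbons. The methyl group stands on C3 and the difluoromethyl group on C6, and C6-C3 is drawn as a double bond. C6 is joined to C7, a ring methylene carbon that bears H7 and one further hydrogen; the other ring neighbour of C7 is C9. C11 is the other ring methylene carbon, joined to C3 and C8, and it bears H11 and one further hydrogen. C8-C9 is the other drawn double bond of the reactant. The product side holds two separate molecules. One is dihydrogen, in which H7-H11 is the new bond. H7 leaves C7 and H11 leaves C11, and H7-C7 and C11-H11 are gone. The other molecule is the arene, a benzene ring in which C7 and C11 each carry one hydrogen. C7-C6, C7-C9, C3-C11 and C11-C8, drawn single in the reactant, are ring bonds of that arene.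

The energies are electronic, in the gas phase; only the level of the energy changes: the geometries are those of B3LYP-D3(BJ)/def2-SVP; reaction energies are differences between the separate, relaxed molecules of the two sides. This step's reaction energy is -0.9 kcal/mol at B3LYP-D3(BJ)/def2-SVP and -2.2 kcal/mol at B3LYP-D3(BJ)/def2-TZVP: a shift of -1.3 kcal/mol. For this class (117 counted steps), shifts run from -2.1 kcal/mol to -1.6 kcal/mol in eight cases of ten, with a median of -1.9 kcal/mol; this step, one of those counted, lies over that span. As to a further step of the class, its reaction energy at B3LYP-D3(BJ)/def2-SVP less 1.9 kcal/mol stands for the one at B3LYP-D3(BJ)/def2-TZVP; the margin is 0.3 kcal/mol, as far as that span reaches from the median; it is the shift's spread that the margin measures: how near either level comes to the true value is another matter. Applied to this step, the rule turns -0.9 kcal/mol into -2.8 kcal/mol (less 1.9 kcal/mol), where B3LYP-D3(BJ)/def2-TZVP gives -2.2 kcal/mol, 0.6 kcal/mol away, outside the margin. On the same geometries the more reliable ωB97M-V/def2-TZVP gives this step a reaction energy of +2.2 kcal/mol. In electronic energy the step is therefore uphill, not downhill.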